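We start with what sits around the reacting atoms, so let us put the reaction on the board: `COC(=O)[C@@]1(OC(C)=O)C[C@@:7]2(C)[N:5]=[N:6][C@@H:8]1[N:1]=[N:9]2>>COC(=O)[C@@]1(OC(C)=O)C[C:7](C)=[N:5][N:6]=[CH:8]1.[N:1]#[N:9]`. C7 carries the methyl group and touches the methylene of the carbon bridge. C8 carries one hydrogen and touches the carbon that holds the ester group and the acetate. Both of these bridgehead carbons also hold two nitrogen bridges, N5-N6 and N1-N9.

As drawn, from left to right, this step is a retro-Diels-Alder loss of dinitrogen from the bicyclic adduct of an azine and an alkene.

Reading the two sides, we see C7-N9 and N1-C8 break, C7-N5 and C8-N6 rise to double bonds, and N6-N5 drop to a single bond, while N1 and N9 leave as dinitrogen.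

What would one expect from the drawing alone? The forecaster reasoned that the bridgeheads and the methyl group should support a partial positive charge as the carbon-nitrogen bonds weaken. The forecaster argued that the triple bond of the departing dinitrogen should be nearly formed at the transition state. It expected conjugation of the surviving nitrogen bridge with the new double bonds to help along the way. For the overall energy, the forecaster reasoned that two moderately weak carbon-nitrogen single bonds would be traded for the extra bonding in dinitrogen and two new carbon-nitrogen double bonds. It expected the opening of the cage to release energy as well.

Now we need an energy, and first a convention: unless something else is named, an energy here is an electronic energy at ωB97M-V/def2-TZVP on geometries from B3LYP-D3(BJ)/def2-SVP in the gas phase, and a barrier is counted from the reactant at its lowest located minimum. For the climb itself, the calculation gives a barrier of 11.2 kcal/mol in electronic energy above the reactant at its lowest located minimum at ωB97M-V/def2-TZVP//B3LYP-D3(BJ)/def2-SVP in the gas phase.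

The blind forecast of 24.0 kcal/mol for the barrier in electronic energy above the reactant at its lowest located minimum at ωB97M-V/def2-TZVP//B3LYP-D3(BJ)/def2-SVP in the gas phase was 12.8 kcal/mol too high.

Let us walk through the kinds of energy. With zero-point energy we arrive at a barrier of 9.4 kcal/mol in electronic energy with zero-point energy above the reactant at its lowest located minimum at ωB97M-V/def2-TZVP//B3LYP-D3(BJ)/def2-SVP in the gas phase. Enthalpy brings a barrier of 9.6 kcal/mol in enthalpy above the reactant at its lowest located minimum at ωB97M-V/def2-TZVP//B3LYP-D3(BJ)/def2-SVP in the gas phase.

The free energy of activation is the free-energy difference between the saddle point and the reactant, the quantity that enters a rate constant. Here we read a barrier of 9.1 kcal/mol in free energy (harmonic, 1 atm) above the reactant at its lowest located minimum at ωB97M-V/def2-TZVP//B3LYP-D3(BJ)/def2-SVP in the gas phase. The low modes and the standard state come in with a barrier of 9.1 kcal/mol in free energy (low modes after Grimme, 1 M) above the reactant at its lowest located minimum at ωB97M-V/def2-TZVP//B3LYP-D3(BJ)/def2-SVP in the gas phase.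

Back to bare electronic energy, where we vary the method: keeping the structures of the saddle point and of the minima on both sides as B3LYP-D3(BJ)/def2-SVP gave them, the barrier in electronic energy above the reactant at its lowest located minimum in the gas phase is 8.4 kcal/mol at B3LYP-D3(BJ)/def2-SVP, 10.8 kcal/mol at M06-2X/6-31G(d), 11.6 kcal/mol at PBE0-D3(BJ)/def2-SVP, 10.7 kcal/mol at PBE0-D3(BJ)/def2-TZVP and 11.2 kcal/mol at ωB97M-V/def2-TZVP. We can also compare two of these with the functional that made the geometries. Taking the first, going from B3LYP-D3(BJ)/def2-SVP to M06-2X/6-31G(d)//B3LYP-D3(BJ)/def2-SVP, in electronic energy in the gas phase, raises the barrier, counted from the reactant at its lowest located minimum, by 2.4 kcal/mol. For the other, going from B3LYP-D3(BJ)/def2-SVP to PBE0-D3(BJ)/def2-TZVP//B3LYP-D3(BJ)/def2-SVP, in electronic energy in the gas phase, raises the barrier, counted from the reactant at its lowest located minimum, by 2.3 kcal/mol.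

Going from the gas phase to the SMD (solvation model based on density) continuum model of acetonitrile at B3LYP-D3(BJ)/def2-SVP, in electronic energy, moves the barrier, counted from the reactant at its lowest located minimum, by 0.4 kcal/mol, which counts as about the same, and going from the gas phase to the SMD (solvation model based on density) continuum model of toluene at B3LYP-D3(BJ)/def2-SVP, in electronic energy, moves the barrier, counted from the reactant at its lowest located minimum, by 0.3 kcal/mol, which counts as about the same.

Where does the step lead? The path ends with a -38.7 kcal/mol reaction energy in electronic energy between the minima at the two ends of the path at ωB97M-V/def2-TZVP//B3LYP-D3(BJ)/def2-SVP in the gas phase. The geometry's own level has a -36.7 kcal/mol reaction energy in electronic energy between the minima at the two ends of the path at B3LYP-D3(BJ)/def2-SVP in the gas phase. The parted products come to a -36.9 kcal/mol reaction energy in electronic energy between the separate, relaxed molecules of the two sides at ωB97M-V/def2-TZVP//B3LYP-D3(BJ)/def2-SVP in the gas phase.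

The blind forecast of -50.0 kcal/mol for the reaction energy in electronic energy between the separate, relaxed molecules of the two sides at ωB97M-V/def2-TZVP//B3LYP-D3(BJ)/def2-SVP in the gas phase was 13.1 kcal/mol too low.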